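Question: what barrier does each of three levels of theory give for the step `C[C:7](C)=[N+:3]=[N-:8].CCOC(=O)C[C:5]#[CH:2]>>CCOC(=O)C[C:5]1=[CH:2][N:8]=[N:3][C:7]1(C)C`, on geometries optimised at one of them?

Answer: C7, the diazo carbon, carries two methyl groups and is bonded to N3, which bears the formal positive charge. N3 is bonded in turn to the terminal N8, which bears the formal negative charge. In the alkyne, C2 is the terminal carbon and carries a hydrogen. C5 is the inner carbon and carries a methylene group, which is attached to the carbonyl carbon of an ethyl ester group. As drawn, from left to right, this step is a 1,3-dipolar cycloaddition of a diazo compound to an alkyne. C7 is joined to C5 and N8 to C2, so a new ring closes, and as drawn it has five members: C5, C2, N8, N3 and C7. C7-C5 and N8-C2 are the two bonds that form. C7-N3 drops to a single bond, and the triple bond C5-C2 becomes a double bond. In the product, the two methyl groups remain on C7 and the ester-bearing methylene group remains on C5.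

The saddle point, at which the reacting atoms form a ring of five atoms, was optimised at B3LYP-D3(BJ)/def2-SVP in the gas phase, as were the minima on both sides. Two further levels enter as single points on those geometries. What does going to each of them do to the barrier? How high is the barrier at each level? And what energy does the whole step release at each?

Unless something else is named, barriers are counted from the separated molecules and given in electronic energy, in the gas phase, at B3LYP-D3(BJ)/def2-SVP. Start with the shifts. With B3LYP-D3(BJ)/def2-SVP as the reference, M06-2X/def2-TZVP//B3LYP-D3(BJ)/def2-SVP gives a barrier, counted from the separated molecules, that is 5.6 kcal/mol higher, in electronic energy in the gas phase. Turning to the second single-point level, with B3LYP-D3(BJ)/def2-SVP as the reference, ωB97X-D/def2-SVP//B3LYP-D3(BJ)/def2-SVP gives a barrier, counted from the separated molecules, that is 3.1 kcal/mol higher, in electronic energy in the gas phase. For the barriers themselves, on the geometries optimised at B3LYP-D3(BJ)/def2-SVP, the saddle point's and those of the minima on both sides, the barrier in electronic energy above the separated molecules in the gas phase comes to 8.9 kcal/mol at B3LYP-D3(BJ)/def2-SVP, 14.5 kcal/mol at M06-2X/def2-TZVP and 12.0 kcal/mol at ωB97X-D/def2-SVP.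

Now the whole step, from one side of the reaction to the other. The calculation gives a reaction energy of -58.7 kcal/mol in electronic energy between the separate, relaxed molecules of the two sides at B3LYP-D3(BJ)/def2-SVP in the gas phase. The first single-point level yields a reaction energy of -56.5 kcal/mol in electronic energy between the separate, relaxed molecules of the two sides at M06-2X/def2-TZVP//B3LYP-D3(BJ)/def2-SVP in the gas phase. Last comes a reaction energy of -64.7 kcal/mol in electronic energy between the separate, relaxed molecules of the two sides at ωB97X-D/def2-SVP//B3LYP-D3(BJ)/def2-SVP in the gas phase.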